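A: What the forecaster saw first was a sulfur on an oxygen, with an alkyne one carbon further along, in `C[S:5][O:8][C@@H:2](C)[C:3]#[C:1]C1OCCO1>>C[S@:5](=[O:8])[C:1](C1OCCO1)=[C:3]=[CH:2]C`.

B: Name it before we go on.

A: As drawn, from left to right, this step is a [2,3]-sigmatropic rearrangement of a propargylic sulfenate to an allenyl sulfoxide.

B: Read me the drawing. Which bonds change?

A: C1-S5 forms and C2-O8 breaks. C1-C3 drops to a double bond, C3-C2 rises to a double bond, and O8-S5 rises to a double bond. S5 keeps O8 throughout, and the new bond to sulfur lands on C1, the far alkyne carbon.

B: And the groups around those atoms?

A: C1 carries a five-membered ring with two oxygens, C2 carries a methyl group and a hydrogen, and S5 carries the other methyl group. In the product, C1, C3 and C2 make up the allene chain, and S5 bears O8 as its sulfoxide oxygen. The transition state has a ring of five reacting atoms: S5, O8, C2, C3 and C1.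

B: What did the forecaster make of the energy of the step?

A: The forecaster argued that a weak sulfur-oxygen single bond was traded for a strong sulfur-oxygen double bond. It reasoned that this made the step strongly downhill.

B: And what did that mean for the geometry?

A: The forecaster concluded that such a step should have an early transition state. The carbon-oxygen bond at C2 should be stretched only modestly, and the new carbon-sulfur bond at C1 should still be long.

B: And the height of the barrier?

A: The forecaster thought that sulfenates were labile species. It reasoned that the acetal at C1 and the methyl at C2 would each lower the barrier slightly. It concluded that the barrier should be low.

B: Then to the calculation. On what footing do we read its energies?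

A: Unless the sentence names something else, read every energy as electronic energy at ωB97M-V/def2-TZVP on geometries from B3LYP-D3(BJ)/def2-SVP in the gas phase and every barrier as measured from the reactant at its lowest located minimum.

B: How high is the step?

A: The calculation gives a barrier that comes to 17.6 kcal/mol above the reactant at its lowest located minimum, in electronic energy at ωB97M-V/def2-TZVP//B3LYP-D3(BJ)/def2-SVP in the gas phase. The blind forecast of 13.0 kcal/mol for the barrier in electronic energy above the reactant at its lowest located minimum at ωB97M-V/def2-TZVP//B3LYP-D3(BJ)/def2-SVP in the gas phase was 4.6 kcal/mol too low.

B: What lies past that point?

A: Next comes a -3.7 kcal/mol reaction energy between the reactant and the product, each at its lowest located minimum, in electronic energy at ωB97M-V/def2-TZVP//B3LYP-D3(BJ)/def2-SVP in the gas phase.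

B: Now the forming bond.

A: The optimised structure has a C1-S5 distance of 2.13 Å at the transition state. The forecast of 2.40 Å for C1-S5 was 0.27 Å too long. The path then ends with a C1-S5 distance of 1.86 Å at the product end of the path.

B: And the breaking one?

A: It starts with a C2-O8 distance of 1.44 Å at the reactant end of the path and arrives at a C2-O8 distance of 1.77 Å at the transition state. The forecast of 1.95 Å for C2-O8 was 0.18 Å too long.

B: What do the atoms of the ring carry on the way there?

A: Bond orders are Wiberg bond orders in the IAO basis and charges are IAO charges, at B3LYP-D3(BJ)/def2-SVP. The sulfur runs from a charge of 0.32 e on S5 at the reactant end of the path to a charge of 0.73 e on S5 at the transition state. The oxygen runs from a charge of -0.50 e on O8 at the reactant end of the path to a charge of -0.65 e on O8 at the transition state. The alkyne carbon that meets the sulfur runs from a charge of -0.08 e on C1 at the reactant end of the path to a charge of -0.12 e on C1 at the transition state.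

B: And the bonds at that point?

A: The two drawn as forming and breaking show a C1-S5 bond order of 0.50 and a C2-O8 bond order of 0.56. Their neighbours show a C3-C2 bond order of 1.31, an O8-S5 bond order of 1.06 and a C1-C3 bond order of 2.21.

B: How far along does that put the two main bonds?

A: C1-S5 stands at 64% of its change in bond order, and C2-O8 stands at 41% of its change in bond order. On average the two forming and breaking bonds stand at 52% of their change in bond order.

B: And the path as a whole?

A: Along the path the bonds change in one stage, and at the transition state, C2-O8 is less advanced than C1-S5. The blind forecast that the transition state would be early does not hold: this is a central transition state.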